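What number should I give as the barrier of this azide and alkene step, when one saddle point seems to carry several numbers?

Let us begin with the drawing, and leave the energies for later: `Clc1ccc([N:7]=[N+:3]=[N-:9])cc1.C[C:8](C)=[CH:6]CC#N>>C[C:8]1(C)[N:9]=[N:3][N:7](c2ccc(Cl)cc2)[C@H:6]1CC#N`. On the azide, N7 carries the para-chlorophenyl ring, N3 is the central nitrogen and N9 is the terminal one. On the alkene, C8 carries two methyl groups. C6 carries one hydrogen and a methylene that leads to the cyano group. Two bonds form, N7-C6 and N9-C8, and the product holds a five-membered ring of N7, N3, N9, C8 and C6. The C6-C8 double bond drops to a single bond, and so does the N3-N7 double bond.

The step drawn here, read from left to right, is a 1,3-dipolar cycloaddition of an azide to an alkene.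

Now think as a forecaster did, with the structures and no calculation. The forecaster reasoned that neither partner was strongly polarized. The forecaster argued that the cyano group on the side chain would do little to activate the double bond. The para-chloro substituent was expected to give the azide only a small pull. The forecaster judged that the frontier orbital gap would stay fairly large, and it expected the two methyl groups on C8 to raise the barrier a little. For the step as a whole, the forecaster reasoned that gaining two sigma bonds would release energy, and it thought that eclipsing around the two methyl groups would trim that release slightly.

Now for the calculation, and a convention for reading it.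

Unless the sentence names something else, read every energy as electronic energy at ωB97M-V/def2-TZVP on geometries from B3LYP-D3(BJ)/def2-SVP in the gas phase and every barrier as measured from the separated molecules.

On that footing, the calculation arrives at a barrier that comes to 19.9 kcal/mol in electronic energy above the separated molecules at ωB97M-V/def2-TZVP//B3LYP-D3(BJ)/def2-SVP in the gas phase. On the height of this climb, the blind forecast of 23.0 kcal/mol for the barrier in electronic energy above the separated molecules at ωB97M-V/def2-TZVP//B3LYP-D3(BJ)/def2-SVP in the gas phase turned out 3.1 kcal/mol too high.

Your question really starts here, because that value is one of several correct ones. Keep the structures fixed and change only the method.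

One set of structures, the saddle point and the minima on both sides as optimised at B3LYP-D3(BJ)/def2-SVP, gives a barrier in electronic energy above the separated molecules in the gas phase of 13.1 kcal/mol at B3LYP-D3(BJ)/def2-SVP, 11.7 kcal/mol at B3LYP-D3(BJ)/6-31G(d), 18.0 kcal/mol at M06-2X/6-311+G(d,p) and 19.9 kcal/mol at ωB97M-V/def2-TZVP.

Each of these can also be read as a shift from the level that produced the geometries. In electronic energy in the gas phase, the change from B3LYP-D3(BJ)/def2-SVP to B3LYP-D3(BJ)/6-31G(d)//B3LYP-D3(BJ)/def2-SVP lowers the barrier, counted from the separated molecules, by 1.4 kcal/mol. Likewise, in electronic energy in the gas phase, the change from B3LYP-D3(BJ)/def2-SVP to M06-2X/6-311+G(d,p)//B3LYP-D3(BJ)/def2-SVP raises the barrier, counted from the separated molecules, by 4.9 kcal/mol.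

The medium comes last, and here too the saddle point keeps its identity while the number beside it changes. At B3LYP-D3(BJ)/def2-SVP, in electronic energy, a conductor-like polarizable continuum model of acetonitrile in place of the gas phase raises the barrier, counted from the separated molecules, by 1.6 kcal/mol. Next, at B3LYP-D3(BJ)/def2-SVP, in electronic energy, the SMD (solvation model based on density) continuum model of acetonitrile in place of the gas phase moves the barrier, counted from the separated molecules, by 0.4 kcal/mol: the two values count as about the same. In the same way, at B3LYP-D3(BJ)/def2-SVP, in electronic energy, the SMD (solvation model based on density) continuum model of toluene in place of the gas phase moves the barrier, counted from the separated molecules, by 0.4 kcal/mol: the two values count as about the same.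

So whenever you give a barrier, give what stands beside it as well. Where does the step lead?

The path shows a reaction energy that comes to -24.3 kcal/mol in electronic energy between the minima at the two ends of the path at ωB97M-V/def2-TZVP//B3LYP-D3(BJ)/def2-SVP in the gas phase.

The path carries a reaction energy that comes to -18.5 kcal/mol in electronic energy between the minima at the two ends of the path at B3LYP-D3(BJ)/def2-SVP in the gas phase.

The step shows a reaction energy that comes to -32.5 kcal/mol in electronic energy between the separate, relaxed molecules of the two sides at ωB97M-V/def2-TZVP//B3LYP-D3(BJ)/def2-SVP in the gas phase.

The blind forecast of -27.0 kcal/mol for the reaction energy in electronic energy between the separate, relaxed molecules of the two sides at ωB97M-V/def2-TZVP//B3LYP-D3(BJ)/def2-SVP in the gas phase turned out 5.5 kcal/mol too high.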